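Which groups sit on or next to the reacting atoms of `C[C@H:6]1[C:2](=[O:3])[CH2:5][CH:7]=[C:4]1c1ccoc1>>C/[CH:6]=[C:4](/c1ccoc1)[CH:7]=[CH2:5].[C-:2]#[O+:3]`?

The step drawn here, read from left to right, is a cheletropic loss of carbon monoxide from a cyclic ketone to a diene.

What does the ketone look like? Its ring has five atoms, in the order C2, C5, C7, C4, C6, and C6 closes back onto C2. C2 is the carbonyl carbon, double-bonded to O3, and its two ring neighbours are C6 and C5.

What sits on those two neighbours? C6 is a stereocentre: it bears a methyl group and one hydrogen, and it is bonded to C4. C5 is a methylene carbon with two hydrogens, and it is bonded to C7.

What sits on the ring's double bond? C7 bears one hydrogen. C4 bears a furan ring, joined through a ring carbon that stands one atom removed from the furan oxygen. That furan ring stays outside the list of changing bonds, and so does the methyl group.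

Which bonds break? Two bonds break, C6-C2 and C5-C2, and these are the two ring bonds of the carbonyl carbon. The drawing shows no bond between atoms that were unconnected in the ketone.

What is new in the products? The diene `[CH2:5]=[CH:7]/[C:4](=[CH:6]\C)c1ccoc1` is an open chain. C6-C4 rises to a double bond, C7-C5 rises to a double bond, and C4-C7 drops to a single bond. C6 now bears its methyl group and one hydrogen as an alkene carbon, drawn with the methyl group trans to the furan ring. C5 is a methylene end. The second product is carbon monoxide, `[C-:2]#[O+:3]`, with a triple bond between C2 and O3, a formal negative charge on C2 and a formal positive charge on O3.

B3LYP-D3(BJ)/def2-SVP for energies, geometries and harmonic frequencies alike, an ideal gas at 298.15 K and 1 atm; in this class one molecule passes through the saddle point, and barriers count from the reactant at its lowest located minimum. A Gibbs free energy of activation adds to the electronic barrier the changes in zero-point energy, thermal enthalpy and, times minus the temperature, entropy. In electronic energy 57.6 kcal/mol, in free energy 53.7 kcal/mol: this reaction's correction comes to -3.9 kcal/mol. One molecule keeps its translation and nearly all its rotation: the entropy term alone comes to -1.6 kcal/mol. 383 reactions counted for the class: a median correction of -3.0 kcal/mol, four in five between -3.6 kcal/mol and -2.4 kcal/mol; here it lies under that range. What to try on a further reaction of the class: take off 3.0 kcal/mol, allow a margin of 0.6 kcal/mol; at least four cases in five stayed inside that. Here: 57.6 kcal/mol less 3.0 kcal/mol leaves 54.6 kcal/mol, against 53.7 kcal/mol computed: 0.9 kcal/mol apart, outside the margin.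

How often such an estimate holds was counted on some computed cases of the class; for further cases it may hold less often.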